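`CC(=O)[N-:8]/[N+:3](C)=[N:4]/C.COC(=O)O[CH:7]=[CH2:6]>>COC(=O)O[C@H:7]1[N:4](C)[N:3](C)[N:8](C(C)=O)[CH2:6]1`

`C/[N:4]=[N+:3](\C)[N-:8]C(=O)C(F)(F)F.COC(=O)O[CH:7]=[CH2:6]>>COC(=O)O[C@@H:7]1[N:4](C)[N:3](C)[N:8](C(=O)C(F)(F)F)[CH2:6]1`

One class holds both reactions shown: taken from left to right as drawn, either one is a 1,3-dipolar cycloaddition of an azimine to an alkene.

The acetyl member and the trifluoroacetyl member use the same alkene, with its methoxycarbonyloxy group on C7 and C6 as the methylene end, and the same three-nitrogen chain N4, N3, N8, with one methyl group on N4 and another on N3. On the left of each arrow stand two separate molecules: the azimine, with a formal plus on N3 and a formal minus on N8, and the alkene. On the right stands one molecule, a five-membered ring made of N4, N3, N8, C6 and C7, with no formal charges. The right-hand side has two bonds that the left-hand side lacks: N4-C7 and N8-C6. No atoms come apart, yet two double bonds are gone: N4-N3 drops to a single bond, and C7-C6 drops to a single bond. The one change from member to member is the group on N8: acetyl in the acetyl member, trifluoroacetyl in the trifluoroacetyl member. Its carbonyl carbon is bonded directly to N8, an atom that takes a new bond, on the left-hand side and on the right-hand side alike. The three fluorines of the trifluoroacetyl member stand on the carbon next to that carbonyl, where the acetyl member has three hydrogens.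

Lower means further towards the negative; at 1.0 kcal/mol or less apart, two reaction energies are too close to call; the four numbers rest on the structures optimised at B3LYP-D3(BJ)/def2-SVP; both reaction energies are defined alike: the difference between the separate, relaxed molecules of the two sides, with the left-hand side subtracted; the reaction energies compared are electronic ones, for the gas phase.

The reaction energies at B3LYP-D3(BJ)/def2-SVP are -54.0 kcal/mol (the acetyl member) and -52.9 kcal/mol (the trifluoroacetyl member); the acetyl member's reaction energy is the lower of the two, by 1.1 kcal/mol.

At ωB97M-V/def2-TZVP the reaction energy of the acetyl member is -55.9 kcal/mol and that of the trifluoroacetyl member -53.5 kcal/mol, so that the acetyl member lies 2.4 kcal/mol lower.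

Run the trifluoroacetyl member's reaction forwards and the acetyl member's backwards, on paper: the energy of that exchange is the trifluoroacetyl member's reaction energy less the acetyl member's.

Between B3LYP-D3(BJ)/def2-SVP and ωB97M-V/def2-TZVP the shifts in reaction energy are -1.9 kcal/mol for the acetyl member, -0.6 kcal/mol for the trifluoroacetyl member; the difference between the two changes by 1.3 kcal/mol, from +1.1 kcal/mol to +2.4 kcal/mol.

The count for this class covers 300 pairs built from 222 reactions: one reaction energy shifts by 1.4 kcal/mol and a pair's difference by 0.8 kcal/mol (median sizes); in eight pairs out of ten the difference changes by 1.4 kcal/mol at most; a lower member is named at B3LYP-D3(BJ)/def2-SVP in 235 pairs; at ωB97M-V/def2-TZVP that member stays lower in 214, gives way in none, and the call is too close in 21; this pair is one of the pairs counted for the class.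

For a pair of the class that was not counted, take the difference as it stands at B3LYP-D3(BJ)/def2-SVP and use that value at ωB97M-V/def2-TZVP: eight pairs out of ten stay within 1.4 kcal/mol; the lower member stays the lower in 214 of 235 pairs that can be ranked; for a single reaction energy the median shift is 1.4 kcal/mol: above a difference's 0.8 kcal/mol, yet under twice that; whether either level is right in itself, these counts do not say.

Held against that rule, this pair's difference changes by 1.3 kcal/mol, within the rule's 1.4 kcal/mol; the ranking is the same both times: the acetyl member lies lower at B3LYP-D3(BJ)/def2-SVP and at ωB97M-V/def2-TZVP.

How often such an estimate holds was counted on some computed cases of the class; for further cases it may hold less often.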